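`[CH4:1].[H]/[N:9]=[CH:6]/[C:7](O)=[C:2]=C`

Six atoms make up the ring at the saddle point of this step, C1, H1, N9, C6, C7 and C2, and every bond that changes lies inside it. Note to self, the step as drawn: `[CH4:1].[H]/[N:9]=[CH:6]/[C:7](O)=[C:2]=C>>C=[C:2](/[C:7](O)=[CH:6]\[NH2:9])[CH3:1]`. Read it from the left. Methane is one partner, and the other is `[H]/[N:9]=[CH:6]/[C:7](O)=[C:2]=C`, with N9 at one end of the chain and C2, the central allene carbon, at the other. H1 leaves C1 and ends up on N9, and C1 ends up on C2. So the C1-H1 bond breaks, and two new bonds form, C1-C2 and N9-H1. Along the chain, N9-C6 drops to a single bond, C7-C6 rises to a double bond, and C7-C2 drops to a single bond. The hydroxyl group on C7 and the terminal methylene on C2 stand in both drawings. Methane thus adds across the two ends of a chain of four heavy atoms.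

The saddle point and the minima on both sides were optimised at B3LYP-D3(BJ)/def2-SVP, and every other level here is a single point on those geometries. How high is the barrier for this step? And how far does that number differ from level to level? The level is B3LYP-D3(BJ)/def2-SVP in the gas phase and the energies are given in electronic energy, unless something else is named; a barrier is counted from the separated molecules. The calculation gives the step a barrier of 53.8 kcal/mol in electronic energy above the separated molecules at B3LYP-D3(BJ)/def2-SVP in the gas phase. The first single point leaves the dispersion term off and gives a barrier of 58.6 kcal/mol in electronic energy above the separated molecules at B3LYP/def2-SVP//B3LYP-D3(BJ)/def2-SVP in the gas phase. As for the term itself, at B3LYP-D3(BJ)/def2-SVP, in electronic energy, the D3(BJ) dispersion term lowers the barrier, counted from the separated molecules, by 4.7 kcal/mol. Next on my list comes a barrier of 59.1 kcal/mol in electronic energy above the separated molecules at M06-2X/def2-TZVP//B3LYP-D3(BJ)/def2-SVP in the gas phase. Against the geometry's own level, set against B3LYP-D3(BJ)/def2-SVP, M06-2X/def2-TZVP//B3LYP-D3(BJ)/def2-SVP raises the barrier, counted from the separated molecules, by 5.2 kcal/mol, both in electronic energy in the gas phase. The last single point brings a barrier of 59.8 kcal/mol in electronic energy above the separated molecules at ωB97M-V/def2-TZVP//B3LYP-D3(BJ)/def2-SVP in the gas phase. Same reference once more: set against B3LYP-D3(BJ)/def2-SVP, ωB97M-V/def2-TZVP//B3LYP-D3(BJ)/def2-SVP raises the barrier, counted from the separated molecules, by 6.0 kcal/mol, both in electronic energy in the gas phase.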